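`CC(C)(C)/[C:2](C)=[S+:4]/[O-:9].FC(F)(F)[C:6]#[CH:7]`

Start with what sits around the reacting atoms. C2 carries a tert-butyl group and a methyl group and is double-bonded to S4, which bears a formal plus charge and holds O9 with its formal minus charge. On the other partner, C6 carries the trifluoromethyl group, and C7, the end of the alkyne, carries only a hydrogen. The reaction as drawn is `CC(C)(C)/[C:2](C)=[S+:4]/[O-:9].FC(F)(F)[C:6]#[CH:7]>>CC(C)(C)[C@@:2]1(C)[S:4][O:9][C:6](C(F)(F)F)=[CH:7]1`. As drawn, from left to right, this step is a 1,3-dipolar cycloaddition of a sulfine (a thiocarbonyl oxide) to an alkyne. Two bonds form: C2-C7 and O9-C6. The new ring has five atoms: C2, S4, O9, C6 and C7. C2-S4 drops to a single bond, and C7-C6, a triple bond as drawn on the left, stands as a double bond in the product.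

How high is the climb to the saddle point? From where is it counted? And how far does the number move with the method used for the energy?

What follows is electronic energy at ωB97M-V/def2-TZVP on geometries from B3LYP-D3(BJ)/def2-SVP in the gas phase wherever nothing else is named, with each barrier counted from the separated molecules. On that footing the step has a barrier of 21.9 kcal/mol in electronic energy above the separated molecules at ωB97M-V/def2-TZVP//B3LYP-D3(BJ)/def2-SVP in the gas phase. Another starting point gives a barrier of 25.2 kcal/mol in electronic energy above the complex of the two partners at ωB97M-V/def2-TZVP//B3LYP-D3(BJ)/def2-SVP in the gas phase.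

The gap between the two starting points can also be read with the method that made the geometries. There, counted from the complex of the two partners the barrier in electronic energy at B3LYP-D3(BJ)/def2-SVP in the gas phase is 5.7 kcal/mol higher than counted from the separated molecules. The depth of the complex is no sharp number here: in a double-zeta basis close partners borrow each other's basis functions, and that lowers both the complex and the transition state by a few kcal/mol against the separated molecules.

Now for the method itself, with the structures left alone. Keeping the structures of the saddle point and of the minima on both sides as B3LYP-D3(BJ)/def2-SVP gave them, the barrier in electronic energy above the separated molecules in the gas phase is 12.3 kcal/mol at B3LYP-D3(BJ)/def2-SVP, 20.6 kcal/mol at B3LYP-D3(BJ)/def2-TZVP, 17.0 kcal/mol at M06-2X/6-311+G(d,p), 11.9 kcal/mol at PBE0-D3(BJ)/def2-SVP and 21.9 kcal/mol at ωB97M-V/def2-TZVP.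

Take each of these in turn against the method that made the geometries. One move stays with the same functional: going from B3LYP-D3(BJ)/def2-SVP to B3LYP-D3(BJ)/def2-TZVP//B3LYP-D3(BJ)/def2-SVP, in electronic energy in the gas phase, raises the barrier, counted from the separated molecules, by 8.3 kcal/mol. Another changes both functional and basis: going from B3LYP-D3(BJ)/def2-SVP to M06-2X/6-311+G(d,p)//B3LYP-D3(BJ)/def2-SVP, in electronic energy in the gas phase, raises the barrier, counted from the separated molecules, by 4.7 kcal/mol. A third changes the functional alone: going from B3LYP-D3(BJ)/def2-SVP to PBE0-D3(BJ)/def2-SVP//B3LYP-D3(BJ)/def2-SVP, in electronic energy in the gas phase, moves the barrier, counted from the separated molecules, by 0.4 kcal/mol, which counts as about the same.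

Where does the step lead? The product is the closed ring `CC(C)(C)[C@:2]1(C)[CH:7]=[C:6](C(F)(F)F)[O:9][S:4]1`. In it, O9 is bonded to C6, the carbon with the trifluoromethyl group, and C7 is bonded to C2, the carbon with the tert-butyl group. The path shows a reaction energy in electronic energy between the minima at the two ends of the path at B3LYP-D3(BJ)/def2-SVP in the gas phase that comes to -58.7 kcal/mol. The path also shows a reaction energy in electronic energy between the minima at the two ends of the path at ωB97M-V/def2-TZVP//B3LYP-D3(BJ)/def2-SVP in the gas phase that comes to -50.1 kcal/mol.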